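A: The forecaster could see the drawn structures, the list of bonds that change, the method and the medium. It saw no number of the calculation. The reactant is `C=[CH:5][NH:2][C:4](C)(C)[NH:6]N`, and the products are `C=[C-:5][NH+:2]=[C:4](C)C` and `N[NH2:6]`.

B: What do the drawings alone say?

A: In the reactant H5 sits on C5, and C5 is bonded to N2. N2 is bonded to C4, which bears two methyl groups and N6. In the products, C5 carries a formal negative charge and N2 a formal positive one. Between the two drawings C5-H5 breaks, C4-N6 breaks and N6-H5 forms. The reacting atoms make a ring of five atoms at the transition state.

B: How did the forecaster argue from there?

A: The forecaster reasoned that a ring of this size would be a poor frame for handing a hydrogen over. It thought the bond from H5 to a trigonal carbon should be costly to break. The forecaster judged that the separated charges of the product would be expensive without a solvent around them. It expected some help from the lone pair on N2 and from the two methyl groups on C4, but it thought that this help would not make up for the rest. The forecaster concluded that the barrier should be high and the transition state late. It expected both breaking bonds to be stretched there, with the hydrogen closer to its new partner than to the old one.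

B: Then whose numbers are we about to quote?

A: That has to be said in full.

The RGD1 data set reports no path followed from this saddle point at a DFT level; it assigned the saddle point to this reaction with a trained classifier. The saddle point and the energies are the set's: electronic energies at B3LYP-D3/TZVP in the gas phase, each side as the set optimised it, each molecule on its own. Ours, at B3LYP-D3(BJ)/def2-SVP on the set's geometries, are the bond orders (Wiberg, IAO basis) and the IAO charges.

B: Begin with the geometry. Where is the hydrogen?

A: The optimised saddle point has N6-H5 at 1.09 Å at the transition state, beside C5-H5 at 1.78 Å. On that breaking bond, the forecast of 1.50 Å for C5-H5 is 0.28 Å shorter than the calculated value.

B: And the bond to the leaving nitrogen?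

A: The same structure shows C4-N6 at 1.98 Å. The forecast of 2.10 Å for C4-N6 is 0.12 Å longer than the calculated value and counts as a hit.

B: Do the bond orders say how far each change has come?

A: For the hydrogen transfer, N6-H5 stands at 73% of its change in bond order, and C5-H5 stands at 74% of its change in bond order. For the carbon-nitrogen bond, C4-N6 stands at 56% of its change in bond order. N6-H5 is further along than C4-N6 at the transition state.

B: What about the bond between C4 and N2?

A: The analysis finds C4-N2 with a bond order of 1.33 at the transition state.

B: And the overall picture?

A: On average the three forming and breaking bonds stand at 68% of their change in bond order. As for the look of the saddle point, the blind forecast that the transition state would be late holds: the transition state is late.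

B: Now the energies. What does the reaction cost from one side to the other?

A: The calculation gives a reaction energy that comes to 62.7 kcal/mol.

B: And the way back?

A: For the back reaction the data set has a reverse barrier above the separate products that comes to 4.1 kcal/mol.

B: That leaves the forward climb.

A: It comes out as a barrier above the reactant that comes to 66.8 kcal/mol. Regarding this height, the blind forecast of 55.0 kcal/mol for the barrier lies 11.8 kcal/mol under the calculated value.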